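On the left of `C[S@:9](=[O:3])[C:5](C)(C)[CH2:2]c1cccnc1>>C[S:9][OH:3].C[C:5](C)=[CH:2]c1cccnc1`, S9 bears a methyl group, O3 and C5, and the drawing fixes its configuration. The step drawn here, read from left to right, is a sulfoxide syn elimination. C5 carries two methyl groups besides S9 and C2. C2 is a methylene carbon: it holds H2, a second hydrogen and a pyridine substituent. That substituent is a ring of six atoms with one nitrogen, and a single ring carbon separates the nitrogen from the carbon of attachment. The reacting atoms run in one chain from O3 through S9, C5 and C2 to H2. H2 passes from C2 to O3: the H2-C2 bond breaks and the H2-O3 bond forms. The C5-S9 bond breaks as well, and C2-C5 rises to a double bond. The sulfur-oxygen link, drawn double on the left, is drawn single on the right. Two products stand on the right. One is a molecule in which a methyl group, S9, O3 and H2 stand in a row. The other is an alkene: C5 bears two methyl groups, and C2 bears one hydrogen and the pyridine substituent. As its zero a barrier has the reactant at its lowest located minimum; no structure was relaxed in a solvent model: each such model acts on the gas-phase geometries as they are; one level serves throughout, B3LYP-D3(BJ)/def2-SVP, and the energies are electronic. In a conductor-like polarizable continuum model of acetonitrile this step's barrier is 24.2 kcal/mol; in the SMD (solvation model based on density) continuum model of acetonitrile it is 23.3 kcal/mol; the shift with the change of model is -0.9 kcal/mol. Taking the 117 counted steps of the class together, the median shift of the barrier is -0.7 kcal/mol; eight of ten lie between -1.0 kcal/mol and -0.4 kcal/mol; this step is not one of the counted; it lies within that span. When a further step of the class is taken up, the barrier in the SMD model of acetonitrile is estimated as the one in the conductor-like model of acetonitrile less 0.7 kcal/mol; the margin on that is 0.3 kcal/mol (so far does the span reach from its median); the margin is as wide as the shift scatters in the class and says nothing of a model's accuracy. On the present step 24.2 kcal/mol less 0.7 kcal/mol comes out at 23.5 kcal/mol, and the calculation in the SMD model of acetonitrile has 23.3 kcal/mol, a distance of 0.2 kcal/mol, inside the margin; without the 0.7 kcal/mol of the rule the gap is 0.9 kcal/mol. On the same geometries the more reliable ωB97M-V/def2-TZVP puts this step's gas-phase barrier 12.7 kcal/mol higher than B3LYP-D3(BJ)/def2-SVP does.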